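How far has each new bond come at the transition state, and how high does that point lie? Let us put the reaction on the board: `CO[C:5]([CH:2]=[CH2:3])=[CH2:1].C1CC[C:6](=[S:8])C1>>CO[C:5]1=[CH:2][CH2:3][C:6]2(CCCC2)[S:8][CH2:1]1`. As drawn, from left to right, this step is a hetero-Diels-Alder reaction of a diene with a thiocarbonyl compound. Partner A is `[CH2:3]=[CH:2][C:5](=[CH2:1])OC`, which bears C1, C2, C3 and C5, and partner B is `[S:8]=[C:6]1CCCC1`, which bears C6 and S8.

Reading the drawing, two bonds form, C3-C6 and C1-S8. C2-C5 rises to a double bond, while C3-C2, C5-C1 and C6-S8 each drop to a single bond. The methoxy group sits on C5, and C5 is bonded to both C1 and C2. Partner B carries a five-membered ring, and the product gains a six-membered ring. Does one new bond run ahead of the other, or do they keep pace?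

Let us go to the saddle point, where the optimised structure has lengths of 2.25 Å for C3-C6 and 2.46 Å for C1-S8 at the transition state. The product has C3-C6 at 1.55 Å at the product end of the path and C1-S8 at 1.84 Å. One convention for the next part: bond orders are Wiberg bond orders in the IAO basis and charges are IAO charges, at B3LYP-D3(BJ)/def2-SVP. C3-C6 has covered 37% of the way to its product bond order at the transition state, and C1-S8 has covered 38% of the way to its product bond order. At the transition state, C1-S8 and C3-C6 are about equally far along. Among the bonds present from the start, the calculation has C2-C5 with a bond order of 1.28 at the transition state and C6-S8 with a bond order of 1.46. The path runs in one stage, and the transition state is early.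

Which way do the electrons go? For the frontier orbitals, the gap from the HOMO of partner B to the LUMO of partner A at B3LYP-D3(BJ)/def2-SVP, 4.9 eV, is larger than the gap from the HOMO of partner A to the LUMO of partner B at B3LYP-D3(BJ)/def2-SVP, 4.2 eV. Now the charges on the reacting carbons. On partner A, the end that meets sulfur has -0.39 e on C1 at the reactant end of the path and then -0.32 e on C1 at the transition state. On partner B, the thiocarbonyl carbon has -0.02 e on C6 at the reactant end of the path and then -0.09 e on C6 at the transition state.

Now the energies. Unless the sentence names something else, read every energy as free energy (low modes after Grimme, 1 M) at ωB97M-V/def2-TZVP on geometries from B3LYP-D3(BJ)/def2-SVP in the gas phase and every barrier as measured from the separated molecules. How high is the saddle point? The calculation gives a barrier that comes to 31.7 kcal/mol in free energy (low modes after Grimme, 1 M) above the separated molecules at ωB97M-V/def2-TZVP//B3LYP-D3(BJ)/def2-SVP in the gas phase. The electronic counterpart is a barrier that comes to 11.5 kcal/mol in electronic energy above the separated molecules at B3LYP-D3(BJ)/def2-SVP in the gas phase. What does it cost to bend each partner into shape? The electronic distortion energy of partner A at B3LYP-D3(BJ)/def2-SVP in the gas phase, 16.5 kcal/mol, is larger than that of partner B, 10.8 kcal/mol. Against that stands an electronic interaction energy of -15.9 kcal/mol between the two distorted partners at the transition state at B3LYP-D3(BJ)/def2-SVP in the gas phase.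

And where does the step end? We arrive at a reaction energy that comes to -22.1 kcal/mol in free energy (low modes after Grimme, 1 M) between the separate, relaxed molecules of the two sides at ωB97M-V/def2-TZVP//B3LYP-D3(BJ)/def2-SVP in the gas phase.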